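How much does the barrier of this rearrangement change when I change the level of theory?

Let us take it slowly, and start with the ring of atoms in which the bonds change, reading it off the drawn step: `C/[CH:4]=[CH:6]/[CH2:5][O:3]/[CH:2]=[CH:7]\c1cccc(C#N)c1>>C[C@@H:4]([CH:6]=[CH2:5])[C@H:7](c1cccc(C#N)c1)[CH:2]=[O:3]`. At the saddle point that ring has six atoms, C7, C2, O3, C5, C6 and C4, and its shape is a chair. In the reactant these atoms form an open chain. C4 carries the methyl group and is double-bonded to C6, and C6 is joined to C5. C5 is bonded to O3, O3 to C2, and C2 is double-bonded to C7, which carries the aryl ring with the cyano group.

Now follow the bonds around the chain. C7-C4 forms and O3-C5 breaks. C2-O3 rises to a double bond, and so does C5-C6. C7-C2 drops to a single bond, and so does C6-C4. The product therefore has an aldehyde group at C2 and a methylene end at C5. The step drawn here, read from left to right, is a Claisen-type [3,3]-sigmatropic rearrangement of an allyl vinyl or allyl aryl ether, sulfide or amine.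

Next, the levels. The saddle point and the minima on both sides were optimised at B3LYP-D3(BJ)/def2-SVP. The levels PBE0-D3(BJ)/def2-TZVP and ωB97X-D/def2-TZVP are single points on those structures: each keeps the geometry as it stands and recomputes its energy. So two questions are open. How high is the barrier at each level? And how large is the shift from the geometry's own level to each of the others?

The setting, unless another is named: electronic energy, B3LYP-D3(BJ)/def2-SVP, the gas phase, with a barrier measured from the reactant at its lowest located minimum. On that footing, the calculation starts from a barrier of 23.7 kcal/mol at B3LYP-D3(BJ)/def2-SVP in the gas phase, in electronic energy, above the reactant at its lowest located minimum. The first single-point level yields a barrier of 27.0 kcal/mol at PBE0-D3(BJ)/def2-TZVP//B3LYP-D3(BJ)/def2-SVP in the gas phase, in electronic energy, above the reactant at its lowest located minimum. The second single-point level yields a barrier of 30.3 kcal/mol at ωB97X-D/def2-TZVP//B3LYP-D3(BJ)/def2-SVP in the gas phase, in electronic energy, above the reactant at its lowest located minimum.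

What about the energy of the whole step, from reactant to product? The geometry's own level gives a -9.0 kcal/mol reaction energy at B3LYP-D3(BJ)/def2-SVP in the gas phase, in electronic energy, between the reactant and the product, each at its lowest located minimum. The first single-point level brings a -9.4 kcal/mol reaction energy at PBE0-D3(BJ)/def2-TZVP//B3LYP-D3(BJ)/def2-SVP in the gas phase, in electronic energy, between the reactant and the product, each at its lowest located minimum. The second brings a -11.8 kcal/mol reaction energy at ωB97X-D/def2-TZVP//B3LYP-D3(BJ)/def2-SVP in the gas phase, in electronic energy, between the reactant and the product, each at its lowest located minimum.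

Now return to the barrier and take the shifts in the same order. Going from B3LYP-D3(BJ)/def2-SVP to PBE0-D3(BJ)/def2-TZVP//B3LYP-D3(BJ)/def2-SVP, in electronic energy in the gas phase, raises the barrier, counted from the reactant at its lowest located minimum, by 3.3 kcal/mol. For the remaining level, going from B3LYP-D3(BJ)/def2-SVP to ωB97X-D/def2-TZVP//B3LYP-D3(BJ)/def2-SVP, in electronic energy in the gas phase, raises the barrier, counted from the reactant at its lowest located minimum, by 6.6 kcal/mol.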